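`C/[N:8]=[N+:4](\C)[N-:2]C(=O)C(F)(F)F.N#C[C:5](C#N)=[CH2:3]`

The bonds to make and break all sit among N8, N4, N2, C3 and C5 in `C/[N:8]=[N+:4](\C)[N-:2]C(=O)C(F)(F)F.N#C[C:5](C#N)=[CH2:3]>>C[N:8]1[N:4](C)[N:2](C(=O)C(F)(F)F)[CH2:3][C:5]1(C#N)C#N`. As drawn, from left to right, this step is a 1,3-dipolar cycloaddition of an azimine to an alkene. The left-hand molecule is the azimine: a chain of three nitrogens, N8, N4 and N2, with a double bond between N8 and N4, a single bond between N4 and N2, a formal plus charge on N4 and a formal minus charge on N2. Each of N8 and N4 bears one methyl group. N2 bears a trifluoroacetyl group, a carbonyl carbon joined to a trifluoromethyl group. The partner is the alkene, with a double bond between C5 and C3: C5 bears two cyano groups, and C3 is a methylene end with two hydrogens. The product side has one molecule, a five-membered ring of three nitrogens and two carbons, in the order N8, N4, N2, C3, C5. Two bonds are new on this side: N8-C5 forms between the end nitrogen with the methyl group and the carbon with the cyano groups, and N2-C3 forms between the nitrogen with the trifluoroacetyl group and the methylene end. No bond breaks. N8-N4 drops to a single bond, and C5-C3 drops to a single bond. The formal charges on N4 and N2 are gone in the ring, where each of the three nitrogens has three single bonds and C5 is bonded to N8, C3 and the two cyano carbons. The energies are electronic, in the gas phase; reaction energies are differences between the separate, relaxed molecules of the two sides; the geometries come from B3LYP-D3(BJ)/def2-SVP and stay the same at both levels. At B3LYP/def2-SVP this step's reaction energy is -24.4 kcal/mol; at B3LYP-D3(BJ)/def2-SVP it is -34.6 kcal/mol, a shift of -10.2 kcal/mol. In this class, with 232 steps counted, the median shift is -9.4 kcal/mol, with eight of ten between -10.9 kcal/mol and -7.8 kcal/mol; among those counted, this step lies inside that span. Given a further step of the class, the estimate of the reaction energy at B3LYP-D3(BJ)/def2-SVP is the value at B3LYP/def2-SVP less 9.4 kcal/mol, allowing 1.6 kcal/mol, as far as that span reaches from the median; such a margin covers the move from one level to the other and says nothing of the error left at the second. For this step the rule yields -24.4 kcal/mol less 9.4 kcal/mol, that is -33.8 kcal/mol, where B3LYP-D3(BJ)/def2-SVP gives -34.6 kcal/mol; the difference, 0.8 kcal/mol, is inside the margin.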